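A: Start with the groups beside the moving bond. Take `Cc1nc(-c2cc[c:2]([O:6]C)[c:5](-[c:3]3[c:7]([CH3:10])ccc[c:8]3[CH3:1])[cH:4]2)[nH]c1C`, molecule A, which turns about C5-C3. Next to the axis of molecule A, C8 bears a methyl group, C7 bears a methyl group, C2 bears a methoxy group and C4 bears a hydrogen.

B: Mine is `COc1cc(C(=O)Nc2s[c:15](C)[c:12](-[c:14]3[c:16]([O:11]C)ccc(OC)[cH:17]3)[n:13]2)cc(OC)c1OC`, molecule B, which turns about C14-C12. Of the four atoms beside the axis of molecule B, C15 bears a methyl group, N13 is bare, C16 bears a methoxy group and C17 bears a hydrogen.

A: The origin of both geometries and energies is OrbMol v2 (a neural network potential).

B: Then read the drawings first. In each, a benzene ring bearing a methoxy group sits at one end of the moving bond. At the other end, molecule A has a second benzene ring, and molecule B has a five-membered ring holding sulfur and nitrogen.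

A: The step, each time, is the passage of two linked aromatic rings through one plane.

B: Which atoms pass which? At the saddle point C2 of molecule A faces C7 and C4 faces C8. In the flat form of molecule B C16 lines up with N13, and C17 with C15.

A: How does the first one turn? Before the turn the twist about C5-C3 of molecule A is about 80°, at the transition state 6°, after the turn about 80°. The torsion angle C2-C5-C3-C8 of molecule A measures 180° at the saddle point.

B: And the skeleton around it? C5-C3 of molecule A goes from 1.49 Å before the turn to 1.51 Å in the transition structure and to 1.49 Å after the turn. Before the turn the angle C2-C5-C3 of molecule A is 120°, at the transition state 128°, after the turn 121°.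

A: Which contacts tighten? On the edge where C2 of molecule A faces C7, the closest contact at the transition state is O6···H10 at 2.30 Å. At the transition state, where C4 of molecule A meets C8, H4···H1 is down to 1.88 Å.

B: And the second one? Before the turn the twist of one ring against the other of molecule B is about 60°, at the saddle point 0°, after the turn about 65°. Where C16 of molecule B passes N13, O11···N13 closes to 2.61 Å at the saddle point.

A: Now for the energies. The zero is the starting minimum, in gas-phase electronic energy.

B: The calculation gives a 32.2 kcal/mol barrier for molecule A and a 7.5 kcal/mol barrier for molecule B.

A: Each barrier comes from one starting conformer only.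

B: What about the ends? The end of molecule A lies at 0.0 kcal/mol against the start, which counts as level. End minus start of molecule B comes to 0.1 kcal/mol, and the two count as level.

A: The potential imitates ωB97M-V in def2-TZVPD.

B: What about the routes over the top?

A: Each molecule has a single computed transition state here, and more may exist.

B: Now set the two side by side.

A: From molecule B to molecule A the barrier goes up by 24.7 kcal/mol.

B: Look at the outer parts as well. Molecule A carries an imidazole ring with two methyl groups on its methoxy ring. Molecule B carries an amide link from its five-membered ring to a benzene ring with three methoxy groups.

A: The molecules differ in more than the groups next to the axis.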